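Let us put on the board what the forecaster could see, and what not. It had the drawn structures, the list of bonds that change, the level and the medium; it had none of the calculated numbers. The reaction is `C/[C:2](N)=[N:8]/[C@@:5](C)(N)[OH:6]>>C[C@@:2](N)(/[N:8]=[C:5](\C)N)[OH:6]`. In the reactant `C/[C:2](N)=[N:8]/[C@@:5](C)(N)[OH:6]`, C2 carries a methyl group and an amino group and is doubly bonded to N8. C5 is singly bonded to N8 and carries a methyl group, an amino group and the hydroxyl oxygen O6. In the product `C/[C:5](N)=[N:8]\[C@@:2](C)(N)[OH:6]` the hydroxyl group sits on C2. So C2-O6 forms and C5-O6 breaks, C2-N8 drops to a single bond, and C5-N8 rises to a double bond. The four reacting atoms C2, N8, C5 and O6 make a ring of four at the transition state.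

Now the reasoning from the drawings alone. The forecaster reasoned that both carbons carry the same groups apart from the hydroxyl, so that the two sides should be close in energy. From that near symmetry it expected a central transition state, with the oxygen expected at about equal distance from both carbons and both carbon-oxygen bonds expected to be stretched beyond a normal single bond. The forecaster judged that a four-membered cyclic arrangement with a shifting oxygen should be demanding. It also thought that the two amino groups would help, so that the barrier should not be extreme.

We turn to the saddle point itself, geometry before anything else. The calculation gives lengths of 2.41 Å for C2-O6 and 2.29 Å for C5-O6 at the transition state. Before we talk about how much bonding is left, a word on definitions: charges are IAO charges and bond orders are Wiberg bond orders in the IAO basis, at B3LYP-D3(BJ)/def2-SVP on the data set's geometries. At these distances the calculation gives C2-O6 with a bond order of 0.17 at the transition state and C5-O6 with a bond order of 0.21. The two bonds to nitrogen come out as C2-N8 with a bond order of 1.37 and C5-N8 with a bond order of 1.38. The oxygen carries a charge of -0.92 e on O6, between a charge of 0.39 e on C2 and a charge of 0.38 e on C5. On how far each carbon-oxygen bond has come: C2-O6 stands at 16% of its change in bond order, and C5-O6 stands at 79% of its change in bond order. For the pair we write on the board that on average the two forming and breaking bonds stand at 47% of their change in bond order.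

Now we need energies, and a convention for them: energies are given in electronic energy at B3LYP-D3/TZVP in the gas phase, unless something else is named, and a barrier is counted from the reactant as the data set optimised it on its own. The energies are the RGD1 data set's own, at B3LYP-D3/TZVP; the set assigned the saddle point to this reaction with a trained classifier and reports no path followed from it at a DFT level; bond orders and charges are ours, at B3LYP-D3(BJ)/def2-SVP on the data set's geometries. For the forward direction the calculation gives a 44.3 kcal/mol barrier in electronic energy at B3LYP-D3/TZVP in the gas phase (above the reactant as the data set optimised it on its own). Between the two sides it gives a reaction energy of -3.8 kcal/mol in electronic energy at B3LYP-D3/TZVP in the gas phase (between the molecules of the two sides, each as the data set optimised it on its own). At this level the calculation puts the product further below the reactant than the guess of two sides close in energy suggested. For the way back it gives a reverse barrier of 48.0 kcal/mol in electronic energy at B3LYP-D3/TZVP in the gas phase (above the product as the data set optimised it on its own).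

We go through the guesses one at a time. On where the saddle point lies: the blind forecast that the transition state would be central holds: the saddle point is central. On the forming bond: the blind forecast of 1.95 Å for C2-O6 at the transition state came out 0.46 Å too short. On the breaking bond: the forecast of 1.95 Å for C5-O6 came out 0.34 Å too short. On the height of the climb: the blind forecast of 32.0 kcal/mol for the barrier in electronic energy at B3LYP-D3/TZVP in the gas phase (above the reactant as the data set optimised it on its own) came out 12.3 kcal/mol too low.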